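`CS[C:4]([O:7][CH2:6][C:8](Cl)=[CH2:3])=[S:1]`

S1-C3 and O7-C6 are the two bonds at issue in `CS[C:4]([O:7][CH2:6][C:8](Cl)=[CH2:3])=[S:1]>>CS[C:4](=[O:7])[S:1][CH2:3][C:8](Cl)=[CH2:6]`.

The step drawn here, read from left to right, is a [3,3] rearrangement of an O-allylic thiono compound to the S-allylic thiolo compound, drawn as one step.

What does each side hold? On the left stands `[CH2:3]=[C:8](Cl)[CH2:6][O:7][C:4](=[S:1])SC`, a thiocarbonyl compound in which O7 links C4 to a chlorinated chain of three carbons through C6. On the right stands `[CH2:6]=[C:8](Cl)[CH2:3][S:1][C:4](=[O:7])SC`, its isomer, a carbonyl compound in which S1 links C4 to that chain through C3.

Which bonds are new and which are gone? S1-C3 forms, joining the sulfur to the methylene end C3. O7-C6 breaks, parting the oxygen from the methylene end C6. C4-O7 rises to a double bond and S1-C4 drops to a single bond. C6-C8 rises to a double bond and C8-C3 drops to a single bond.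

What else sits at the reacting atoms? C8 bears the chlorine, and C4 bears the methylthio group.

Everything here is at B3LYP-D3(BJ)/def2-SVP in the gas phase, the geometries and harmonic frequencies too; the class is one in which one molecule becomes another; both reaction energies are taken between the reactant and the product, each at its lowest located minimum, the reactant side's energy being taken off the product side's; each species counts as an ideal gas at 1 atm, 298.15 K.

This step's reaction energy: -13.6 kcal/mol in electronic energy, -15.0 kcal/mol in free energy; the correction is -1.4 kcal/mol.

The number of molecules stays the same, so translation and nearly all rotation carry over: the entropy term alone comes to -0.7 kcal/mol; the rest of the correction, -0.7 kcal/mol, is zero-point energy and thermal enthalpy.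

Taking every class together, over 14,077 computed steps in which one molecule becomes another, none larger than 26 non-hydrogen atoms, around a median of 0.0 kcal/mol, four in five of the corrections lie from -1.7 kcal/mol to +2.8 kcal/mol; where no class is known, nothing is added to the electronic reaction energy; keep a margin of 2.8 kcal/mol.

For the 344 steps counted in this class alone the correction has a median of -1.0 kcal/mol and spans -1.8 kcal/mol to -0.2 kcal/mol in four cases of five; this step lies inside that range.

To estimate the reaction energy in free energy of a further step of this class, take 1.0 kcal/mol off its electronic reaction energy and allow 0.8 kcal/mol (how far that range reaches from its median); the two margins come from how far the corrections scatter; the error of the level itself is in neither.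

This step by the coarser rule: -13.6 kcal/mol unchanged, against -15.0 kcal/mol from the calculation, a gap of 1.4 kcal/mol, inside that rule's margin of 2.8 kcal/mol.

Worked with the class's median, -13.6 kcal/mol less 1.0 kcal/mol comes to -14.6 kcal/mol, 0.4 kcal/mol from the computed -15.0 kcal/mol, inside the class's margin of 0.8 kcal/mol; on this step the class's rule is the closer of the two.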